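How close can someone get to the barrier and the transition state of this step with nothing but the drawings to go on?

Let us take it in the order a reader of the drawing would. The forecaster could see the structures, the bonds that change, the level and the medium, and it could see no number from the calculation. The reaction as drawn is `C[CH:1](C)C.[H]/N=C(\N)[N+:4]#[C-:7]>>[H]/N=C(N)/[N:4]=[CH:7]\[C:1](C)(C)C`. Partner A is `[H]/N=C(\N)[N+:4]#[C-:7]`, which bears N4 and C7, and partner B is `C[CH:1](C)C`, which bears C1 and H1. Look at the two reacting centres on the page. C7 is the terminal carbon of its molecule, formally negative and joined by a triple bond to N4, which is formally positive. N4 is attached to a carbon that bears two further nitrogens. C1 is a tertiary carbon with three methyl groups and the hydrogen H1. Two bonds form, C7-H1 and C1-C7, and C1-H1 breaks. The triple bond C7-N4 of the drawing is a double bond in the product.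

Now follow the forecaster's thinking. The forecaster pictured C7 sliding into the C1-H1 bond in a three-centre process. It reasoned that C7 had a lone pair and an empty orbital in the manner of a singlet carbene. The forecaster thought that C7 could therefore take up H1 while bonding to C1. It expected H1 on the tertiary carbon to be the easiest hydrogen of the molecule to transfer. The forecaster reasoned that the group on N4 would release electrons toward C7 and ease the bending of the linear unit, but it was mistaken in taking that group for a donor: an amidine attached through its carbon withdraws electrons. On the other side, the forecaster argued that the electron pair on C7 was held in a stabilized triple bond. It also reasoned that breaking a saturated carbon-hydrogen bond with no radical or ionic help would be costly. From both sides the forecaster guessed a figure for the barrier above the complex. For the transition state the forecaster expected H1 to stand roughly midway between C1 and C7. It guessed a length for C1-H1 and a length for C7-H1. The forecaster concluded that the transition state would be central.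

Now we can turn to the calculation. What follows is electronic energy at ωB97M-V/def2-TZVP on geometries from B3LYP-D3(BJ)/def2-SVP in the gas phase wherever nothing else is named, with each barrier counted from the complex of the two partners. Start with the shape of the path: the path runs in one stage. The height of that climb comes next. In the calculation, keeping the structures of the saddle point and of the minima on both sides as B3LYP-D3(BJ)/def2-SVP gave them, the barrier in electronic energy above the complex of the two partners in the gas phase is 62.4 kcal/mol at B3LYP-D3(BJ)/def2-SVP, 70.3 kcal/mol at M06-2X/def2-TZVP and 71.0 kcal/mol at ωB97M-V/def2-TZVP. The blind forecast of 32.0 kcal/mol for the barrier in electronic energy above the complex of the two partners at ωB97M-V/def2-TZVP//B3LYP-D3(BJ)/def2-SVP in the gas phase was 39.0 kcal/mol too low.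

Where does the energy of the climb go? It helps to pull the two molecules apart at the saddle point and ask what each has paid. The electronic distortion energy of partner B at B3LYP-D3(BJ)/def2-SVP in the gas phase, 57.7 kcal/mol, is larger than that of partner A, 9.2 kcal/mol. Against these costs stands an electronic interaction energy of -9.6 kcal/mol between the two distorted partners at the transition state at B3LYP-D3(BJ)/def2-SVP in the gas phase. For the step as a whole, the calculation has a -22.9 kcal/mol reaction energy in electronic energy between the minima at the two ends of the path at ωB97M-V/def2-TZVP//B3LYP-D3(BJ)/def2-SVP in the gas phase.

Next, the geometry, one bond at a time. On the breaking side the path has C1-H1 measuring 1.11 Å at the reactant end of the path, then C1-H1 measuring 1.68 Å at the transition state. The forecast of 1.38 Å for C1-H1 was 0.30 Å too short. On the side of the hydrogen's new partner, the product end comes with C7-H1 measuring 1.11 Å at the product end of the path, and the saddle point has C7-H1 measuring 1.09 Å at the transition state. The forecast of 1.30 Å for C7-H1 was 0.21 Å too long. The carbon-carbon contact remains to be read: the optimised saddle point has C1-C7 measuring 2.23 Å, and the path ends with C1-C7 measuring 1.53 Å at the product end of the path.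

Lengths alone give no common scale for three different bonds, so we need a second measure. By bond order is meant the Wiberg bond order in the IAO basis, by charge the IAO charge, at B3LYP-D3(BJ)/def2-SVP. The saddle point carries a bond order of 0.82 for C7-H1 at the transition state, a bond order of 0.61 for C1-C7 and a bond order of 0.09 for C1-H1. The bond between C7 and N4 stands at a bond order of 2.13 for C7-N4. Charge has moved between the molecules too: partner B has given up 0.16 e of charge at the transition state, and partner A has taken up 0.16 e of charge at the transition state. On the travelling atom itself the path has 0.10 e on H1 at the reactant end of the path, then 0.24 e on H1 at the transition state.

Finally, put each bond on a scale from its start to its end. C7-H1 stands at 89% of its change in bond order. Beside it, C1-H1 stands at 91% of its change in bond order. For the carbon-carbon bond, C1-C7 stands at 63% of its change in bond order. On average the three forming and breaking bonds stand at 81% of their change in bond order. The blind forecast that the transition state would be central does not hold: the saddle point is late.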